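In `CC(C)(C)C=[C:8]=[O:5]` the tert-butyl group sits on the carbon next to C8, and C8 is the central carbon of the ketene, doubly bonded to that carbon and to O5. In `O=[C:7]=[CH:4]C(F)(F)F` the trifluoromethyl group sits directly on C4, which also carries one hydrogen and is doubly bonded to C7, the central carbon of this second ketene. C7 also holds a terminal oxygen. The drawn product `CC(C)(C)/C=[C:8]1\[O:5][C:7](=O)[C@H:4]1C(F)(F)F` contains a four-membered ring. Its ring atoms are C4, C8, O5 and C7, and each ketene supplies two of them: C8 and O5 come from the tert-butyl ketene, C7 and C4 from the trifluoromethyl ketene. Two bonds form, C4-C8 and C7-O5. C4-C7 drops to a single bond. C8-O5 drops to a single bond as well. The carbon bearing the tert-butyl group stays doubly bonded to C8 as drawn, so that double bond lies outside the ring. C7 keeps its terminal oxygen as a carbonyl group, and C4 keeps both its hydrogen and the trifluoromethyl group. As drawn, from left to right, this step is a [2+2] cycloaddition of two ketenes to a 4-alkylidene beta-lactone (the diketene type).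

From these structures one would expect the two substituents to polarize the two ketenes in complementary ways. The forecaster reasoned that the tert-butyl group would donate electron density into its ketene and make O5 a comparatively good nucleophile. It argued that the trifluoromethyl group would pull density out of the other ketene and make C7 strongly electrophilic. The best-matched contact should then be O5 reaching for C7. That contact was thought to develop while C4 and C8 were still apart, so C7-O5 should form first. A zwitterion-like arrangement should build up on the way, with an enolate-type carbon at C4 and an oxocarbenium-type center at C8. The forecaster concluded that C4 would then swing in and close on C8 in a second stage of the path. The forecaster judged that the transition state would be central, with C7-O5 partly made and C4-C8 only starting. The forecaster reasoned that this push-pull matching would lower the cost of the leading attack. It expected a barrier below what two unpolarized ketenes would need.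

For the numbers that come next, the level is B3LYP-D3(BJ)/def2-SVP in the gas phase and the energies are given in electronic energy, unless something else is named; a barrier is counted from the complex of the two partners. Throughout, the bond orders are of Wiberg's kind, in the IAO basis and the charges are IAO charges.

Along the path the pairs to watch are C4 with C8 and C7 with O5, the atoms that are joined in the ring as drawn. 1% into the stretch of the path in which the bonds change, the electronic energy at B3LYP-D3(BJ)/def2-SVP in the gas phase stands at 16.6 kcal/mol above the complex of the two partners; C4-C8 is 2.40 Å long (bond order 0.09), C7-O5 is 2.73 Å long (0.02).

Next comes the highest point of the energy profile. Where on the stretch does it stand? The transition state comes at 42% of the stretch of the path in which the bonds change. The blind forecast that the transition state would be central does not hold: judged by how far the bond changes have come, the transition state is early. The calculation finds a 31.5 kcal/mol barrier in electronic energy above the complex of the two partners at B3LYP-D3(BJ)/def2-SVP in the gas phase. Beside it stands a 31.4 kcal/mol barrier in electronic energy above the complex of the two partners at ωB97M-V/def2-TZVP//B3LYP-D3(BJ)/def2-SVP in the gas phase. On the height, the blind forecast of 19.0 kcal/mol for the barrier in electronic energy above the complex of the two partners at B3LYP-D3(BJ)/def2-SVP in the gas phase was 12.5 kcal/mol too low.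

The sequence of the two bond changes is the next question: do they run together or one after the other? C4-C8 reaches half of its change at 37% of the stretch of the path in which the bonds change, and C7-O5 reaches half of its change at 68% of that stretch. C4-C8 is further along than C7-O5 at the transition state. The blind forecast that C7-O5 would change before C4-C8 along the path does not hold: along the path C7-O5 lags behind C4-C8.

What remains is the shape of the path as a whole. The forecast that the path would run in two stages does not hold: the path runs in one stage.

Beyond the saddle point, attention returns to the lengths and bond orders of the two new ring bonds. 49% into the stretch of the path in which the bonds change, the electronic energy at B3LYP-D3(BJ)/def2-SVP in the gas phase stands at 30.4 kcal/mol above the complex of the two partners; C4-C8 is 1.66 Å long (bond order 0.73), C7-O5 is 2.26 Å long (0.24). The point at 49% of that stretch is not the path's end: its energy stands 52.0 kcal/mol above the minimum at the product end of the path. The step has a reaction energy in electronic energy between the minima at the two ends of the path at B3LYP-D3(BJ)/def2-SVP in the gas phase that comes to -21.6 kcal/mol.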